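The question is how high the barrier of the step `[CH:3]#[N+:8][CH2-:4].CC(C)O[CH:1]=[C:5](C)C>>CC(C)O[C@H:1]1[CH2:4][N:8]=[CH:3][C:5]1(C)C` lies, how long its two forming bonds are at the transition state, and where on the path that transition state stands.

The forecaster could see the structures, the bonds that change, the level, the medium and this question; it could see no number of the calculation. As drawn, from left to right, this step is a 1,3-dipolar cycloaddition of a nitrile ylide to an alkene. Partner A is `[CH:3]#[N+:8][CH2-:4]`, which bears C3, C4 and N8, and partner B is `C[C:5](C)=[CH:1]OC(C)C`, which bears C1 and C5. Partner A is a chain of three atoms with N8 in the middle: C3 is triple-bonded to N8, N8 bears the formal positive charge and the methylene end C4 bears the formal negative charge. In partner B, a double bond joins C1 and C5; C1 carries the isopropoxy group and one hydrogen, and C5 carries two methyl groups. Two bonds form, C3-C5 and C4-C1, and C5-C1 drops to a single bond. The product is a five-membered ring of C1, C4, N8, C3 and C5, with a double bond between N8 and C3.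

The forecaster reasoned that partner A would act as a strongly nucleophilic dipole. It expected the enol ether of partner B to be electron-rich as well, which would make the frontier orbital match poor. It also expected a cost from where the new bonds go: C4 would join C1, which it here mistook for the electron-rich end (in this enol ether that is C5), and C3 would join a carbon that would become quaternary. On that reasoning, both effects should push the barrier upward. For the two contacts, the forecaster pictured C3 with carbene-like, electrophilic character and C5 as the nucleophilic carbon of the enol ether. It concluded that C3-C5 should be the shorter contact in spite of the methyl groups and that C4-C1 should stay the longer one. It expected both contacts to remain long beside the final single bonds. It also expected a large release of energy from the new bonds. The transition state should therefore lie early on the path.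

The answer starts from the energies, and the level is ωB97M-V/def2-TZVP//B3LYP-D3(BJ)/def2-SVP in the gas phase, the energies are given in electronic energy and a barrier is counted from the separated molecules, unless something else is named. Over the whole step the calculation places a reaction energy of -72.2 kcal/mol at ωB97M-V/def2-TZVP//B3LYP-D3(BJ)/def2-SVP in the gas phase, in electronic energy, between the separate, relaxed molecules of the two sides. The path runs in one stage. The climb on that path comes out as a 13.5 kcal/mol barrier at ωB97M-V/def2-TZVP//B3LYP-D3(BJ)/def2-SVP in the gas phase, in electronic energy, above the separated molecules. The blind forecast of 15.0 kcal/mol for the barrier in electronic energy above the separated molecules at ωB97M-V/def2-TZVP//B3LYP-D3(BJ)/def2-SVP in the gas phase proved 1.5 kcal/mol too high, which counts as a hit.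

Next comes the geometry. The optimised transition state has C3-C5 measuring 2.33 Å at the transition state. The forecast of 2.25 Å for C3-C5 proved 0.08 Å too short, which counts as a hit. At the other end of partner A, the same structure has C4-C1 measuring 2.50 Å. The forecast of 2.50 Å for C4-C1 proved exactly right, which counts as a hit. For comparison, the product end of the path has C3-C5 measuring 1.52 Å at the product end of the path and C4-C1 measuring 1.55 Å.

The position on the path needs bond orders as well as lengths, and the bond orders are of Wiberg's kind, in the IAO basis and the charges are IAO charges, at B3LYP-D3(BJ)/def2-SVP. The two forming bonds carry a bond order of 0.26 for C3-C5 at the transition state and a bond order of 0.25 for C4-C1. The bonds already in place show a bond order of 1.54 for C5-C1 and a bond order of 1.41 for N8-C4. On average the two forming bonds stand at 26% of their change in bond order. At the transition state, C3-C5 and C4-C1 are about equally far along, with a synchronicity of 0.99 at the transition state. On the position along the path, the blind forecast that the transition state would be early holds: the saddle point is early.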